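`COc1cccc([S@H+:2][SiH2-:6])c1`

Which bonds change in the step below, and how high is its barrier? In the reactant, S2 carries three groups, an aromatic ring, the silicon atom Si6 and the hydrogen H2, and it bears a formal positive charge: `COc1cccc([S@H+:2][SiH2-:6])c1>>COc1cccc([S:2][SiH3:6])c1`. The step drawn here, read from left to right, is a shift of a hydrogen from sulfur to silicon in the Lewis adduct of a silylene with a single thiol molecule, the second half of the insertion into the S-H bond, computed in the gas phase. The aromatic ring is a benzene ring with a methoxy group on the carbon meta to the one that bears S2. S2 is drawn as a stereocentre. Si6 bears a formal negative charge and has three bonds of its own, one to S2 and two to hydrogens. The reactant as a whole is neutral, its two formal charges standing on the directly bonded atoms S2 and Si6. Two bonds change as drawn: the S2-H2 bond breaks, and the Si6-H2 bond forms. The atom that receives H2 is the direct neighbour of the atom that gives it up. In the product, S2 has lost its stereocentre, its formal charge and its hydrogen, and it has two bonds, to the ring carbon and to Si6; Si6, now uncharged, bears three hydrogens, the former H2 among them. The two barriers told here count from the reactant at its lowest located minimum; in this class one molecule passes through the saddle point; all at B3LYP-D3(BJ)/def2-SVP, geometries and harmonic frequencies too, as an ideal gas at 298.15 K and 1 atm. Zero-point energy, thermal enthalpy and entropy all change on the way up; the first two changes, and minus the temperature times the third, make the electronic barrier a free energy of activation. The electronic barrier of this step, 13.3 kcal/mol, becomes 10.7 kcal/mol in free energy: the correction amounts to -2.6 kcal/mol. The entropy term alone comes to -0.2 kcal/mol: a single molecule keeps its translation and nearly all its rotation on the way to the saddle point. In the 141 steps counted for this class the median correction is -2.2 kcal/mol, four in five from -2.8 kcal/mol to -1.7 kcal/mol; this step's correction lies inside that range. An estimate for a further step of the class: its electronic barrier with 2.2 kcal/mol taken off, give or take 0.6 kcal/mol; at least four counted steps in five bear that out. On this step the rule predicts 11.1 kcal/mol, the calculation finds 10.7 kcal/mol, 0.4 kcal/mol away, inside the margin.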